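The bonds to be made and broken are read from `CC(C)[N+:2](=[CH2:3])[B-:6](F)(F)[CH2:1]/[CH:7]=[CH:4]/C>>CC(C)[N:2]([CH2:3][C@H:4](C)[CH:7]=[CH2:1])[B:6](F)F`. C4-C3 forms. C1-B6 breaks. The step drawn here, read from left to right, is a transfer of the allyl group from boron to the imine carbon within the adduct of an allylborane with an imine, over a ring of six, giving an aminoborane. The reactant is one neutral molecule with two formal charges, the positive one on N2 and the negative one on B6. N2 bears an isopropyl group, a double bond to the methylene carbon C3, and a single bond to B6. Besides N2, B6 holds two fluorines and the methylene carbon C1. From C1 the allyl chain runs to C7, which is doubly bonded to C4, with the double bond drawn trans. C4 bears a methyl group and one hydrogen. The product is drawn with no formal charges. N2-C3 drops to a single bond. C4-C7 drops to a single bond, and C7-C1 rises to a double bond, giving a vinyl group with C1 as its methylene end. In the product, C4 carries four different groups: methyl, hydrogen, vinyl and the methylene carbon C3. It is a stereocentre, drawn as one configuration. The barriers told here are electronic energies, all at B3LYP-D3(BJ)/def2-SVP; barriers are heights above the reactant at its lowest located minimum; a solvent model enters by single points alone, on the geometries optimised in the gas phase. This step's numbers are for its boat transition state. For this step a barrier of 14.1 kcal/mol in the gas phase stands beside one of 17.2 kcal/mol in a conductor-like polarizable continuum model of acetonitrile, and the shift is +3.1 kcal/mol. Taking the 81 counted steps of the class together, the shifts centre on a median of +2.1 kcal/mol, with eight of ten inside +0.9 kcal/mol to +3.2 kcal/mol; this step belongs to those counted and lies within that span. For a further step that belongs to this class, add 2.1 kcal/mol to the value in the gas phase, and the result estimates that step's barrier in the conductor-like model of acetonitrile, plus or minus 1.2 kcal/mol, the farthest that the span runs from its median; the margin speaks of the shift alone and leaves open whether the continuum model is right; at 1.2 kcal/mol the margin is over half of the median's 2.1 kcal/mol: the rule says which way the barrier shifts rather than how far. With this step's own numbers the rule reads 14.1 kcal/mol plus 2.1 kcal/mol, or 16.2 kcal/mol, while the conductor-like model of acetonitrile gives 17.2 kcal/mol; the gap, 1.0 kcal/mol, lies inside the margin; the barrier in the gas phase, left as it is, lies 3.1 kcal/mol from the value computed in the conductor-like model of acetonitrile.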